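Take the one substituent you can see in `C1CCC([C:9](/[CH:6]=[CH:1]\[CH:3]=[CH2:2])=[CH2:7])C1>>C1CCC([C:9]2=[CH:6][CH:1]=[CH:3][CH2:2][CH2:7]2)C1`: a cyclopentyl ring, joined by a single bond to C9. Where does C9 stand in the chain? It is an inner carbon of the open-chain triene on the left, bonded to C7 by a double bond and to C6 by a single bond. Read along the chain and you meet C7, C9, C6, C1, C3 and C2, with double bonds between C7 and C9, between C6 and C1, and between C3 and C2. What do the other reacting atoms carry? C6, C1 and C3 each bear one hydrogen, and C2 and C7 are the two methylene ends, each with two hydrogens. So the cyclopentyl ring is the sole group on the chain, and C7 and C6 are the neighbours of the carbon that bears it. The molecule holds carbon and hydrogen alone and carries no formal charge. On the right you find a cyclohexadiene with the same cyclopentyl ring on C9.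

As drawn, from left to right, this step is a 6 pi electrocyclic ring closure.

What has to happen, bond by bond? The two methylene ends meet: C2-C7 forms, and this new bond closes a six-membered ring of C9, C6, C1, C3, C2 and C7. It is the one bond in the step that forms, and as drawn none breaks. Everything else is a shift of double bonds along the old chain. C9-C7 drops to a single bond. C1-C6 drops to a single bond, and C2-C3 drops to a single bond. Meanwhile C6-C9 rises to a double bond and C3-C1 rises to a double bond. Count them: you start with three double bonds in the chain and end with two in the ring, and the new single bond C2-C7 makes up the balance. Does any hydrogen change its carbon? None does: C2 and C7 keep two each and appear as the two methylene carbons of the ring. The cyclopentyl ring comes through unchanged, still on C9, which is now a member of the new ring.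

How far a bond has come means the share that it has made of its change in Wiberg bond order between the path's two ends; energies are electronic, at B3LYP-D3(BJ)/def2-SVP, in the gas phase, counted from the minimum at the reactant end of the path. 19.8 kcal/mol is the barrier, -26.8 kcal/mol the reaction energy. The saddle point has C2-C7 at 2.28 Å (bond order 0.42). 40%: so far the forming bond has come at the saddle point; over 174 steps of the class, computed alike, the median is 40%, and the middle eight tenths run from 37% to 41%: this step lies at that median. These steps split at their median reaction energy, -22.7 kcal/mol: the more downhill half has its saddle points at a median of 41%, the other half at 39%: 2 points apart, the more downhill half the further along, but step by step the tie is weak (a correlation of -0.45 between reaction energy and progress; short of -0.50): in this class the two halves do not part clearly; this step is of the more downhill half. Over 87 classes computed alike the classes' saddle points lie at a median of 27% in the most downhill third of the classes, by their median reaction energies (-107.9 kcal/mol to -31.5 kcal/mol), of 39% in the middle third and of 51% in the third at the uphill end (-9.5 kcal/mol to +39.7 kcal/mol); this step's class, at -22.7 kcal/mol, stands in the middle third; for related steps textbooks know this direction, the more downhill the earlier the saddle point, as the Hammond postulate; inside this step's own class, as said, the halves do not show it. A next step of this step's class has 3 points to allow for around the class's median: eight of ten or more of its steps keep within that.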